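`C/[N:7]=[CH:8]/[CH:9]=[C:5](/c1ccoc1)[O:3][SiH:1](C)C`

The question: how high is the barrier of this step, how does it depend on the calculation, and what allowance does a next step of its class need? On the reacting atoms as drawn, silicon Si1 carries one hydrogen and two methyl groups, oxygen O3 is bonded to Si1 and to C5, C5 also carries a furan ring, and nitrogen N7 carries a methyl group and is double-bonded to C8. The reaction is `C/[N:7]=[CH:8]/[CH:9]=[C:5](/c1ccoc1)[O:3][SiH:1](C)C>>C[N:7](/[CH:8]=[CH:9]\[C:5](c1ccoc1)=[O:3])[SiH:1](C)C`. The step drawn here, read from left to right, is a 1,5-shift of a silyl group from oxygen to nitrogen.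

In the reactant the chain runs from N7 through C8 and C9 to C5, and C8 and C9 each carry one hydrogen. N7-C8 and C9-C5 are double bonds, linked through the single bond between C8 and C9. The molecule is an imine at one end and a silyl enol ether at the other. As drawn, O3 and C8 lie on the same side of the C9-C5 double bond, and the methyl group on N7 lies opposite C9 across the N7-C8 double bond.

In the step, the N7-Si1 bond forms and the O3-Si1 bond breaks, and Si1 keeps its hydrogen and both methyl groups. C5-O3 rises to a double bond. N7-C8 drops to a single bond. C9-C5 drops to a single bond.

The product is a ketone: C5 bears the doubly bonded O3, the furan ring and C9. N7 now bears the methyl group, Si1 and C8 by three single bonds. The new carbon-carbon double bond lies between C8 and C9, with N7 and C5 on the same side of it.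

Both barriers are electronic energies in the gas phase, counted from the reactant at its lowest located minimum, on geometries from B3LYP-D3(BJ)/def2-SVP. At B3LYP-D3(BJ)/def2-SVP this step's barrier is 2.6 kcal/mol, at B3LYP-D3(BJ)/def2-TZVP 3.3 kcal/mol: a move by +0.7 kcal/mol. The 45 steps of its class computed alike show +1.1 kcal/mol in the median for that change, eight of ten between +0.7 kcal/mol and +2.3 kcal/mol: this step lies at the lower edge of that span. A next step of this class computed alike: its barrier at B3LYP-D3(BJ)/def2-SVP plus the class's median, give or take 1.2 kcal/mol, is what to expect at B3LYP-D3(BJ)/def2-TZVP: it held in eight of ten or more of these steps. On this step itself 2.6 kcal/mol with the median added gives 3.7 kcal/mol, 0.4 kcal/mol from the 3.3 kcal/mol at B3LYP-D3(BJ)/def2-TZVP: within that allowance; with nothing added the two barriers lie 0.7 kcal/mol apart; this step is one of the 45 steps counted.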